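We begin at the reactant end of the path, with every bond as drawn on the board: `CC1=[C:7](C(F)(F)F)[C@H:3]2[N:1]=[N:10][C@:8]1(C)[N:5]=[N:2]2`. Let us walk around this cage slowly. Two bridgehead carbons, C3 and C8, are joined by three bridges of two atoms each. One bridge is the pair N5 and N2, a second is the pair N1 and N10, and the third is C7 with its neighbouring ring carbon. Each bridge holds a double bond. Any two bridges, together with the two bridgeheads, make a six-membered ring.

Now the substituents. C3 carries a hydrogen, C8 carries a methyl group, C7 carries the trifluoromethyl group, and the neighbour of C7 carries the second methyl group.

Written out with its labels, the step on our board is `CC1=[C:7](C(F)(F)F)[C@H:3]2[N:1]=[N:10][C@:8]1(C)[N:5]=[N:2]2>>Cc1[c:8](C)[n:10][n:1][cH:3][c:7]1C(F)(F)F.[N:2]#[N:5]`. The step drawn here, read from left to right, is a retro-Diels-Alder loss of dinitrogen from the bicyclic adduct of an azine and an alkyne. Two bonds break as drawn, C8-N5 and N2-C3. Both belong to the same bridge, and each ties that bridge to one of the bridgeheads. N5 and N2 leave as dinitrogen, `N#N`, and the ring through C3, C7, C8, N10 and N1 stays, drawn as `Cc1nncc(C(F)(F)F)c1C`.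

We want to follow those two bonds along the path, so we fix our terms: here the level is B3LYP-D3(BJ)/def2-SVP in the gas phase, energies are told in electronic energy and a barrier is measured from the minimum at the reactant end of the path, save where something else is named. Bond orders are Wiberg bond orders in the IAO basis.

We put a finger on C8-N5 and on N2-C3: the point at 2% of the stretch of the path in which the bonds change has an electronic energy at B3LYP-D3(BJ)/def2-SVP in the gas phase of 0.4 kcal/mol above the minimum at the reactant end of the path, with 1.59 Å for C8-N5 (bond order 0.82), 1.57 Å for N2-C3 (0.85).

Where along this stretch does the transition state lie? The transition state is reached at 14% of the stretch of the path in which the bonds change.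

And how high is it? The calculation gives a barrier of 1.1 kcal/mol at B3LYP-D3(BJ)/def2-SVP in the gas phase, in electronic energy, above the minimum at the reactant end of the path. Right beside it stands a barrier of 1.9 kcal/mol at ωB97M-V/def2-TZVP//B3LYP-D3(BJ)/def2-SVP in the gas phase, in electronic energy, above the minimum at the reactant end of the path.

How far have the two breaking bonds come at that transition state? Early or late is judged here by the bond orders: on average the two breaking bonds have come 22% of their way at the transition state (early under 40%, late over 60%), which makes it early; the place on the way, in per cent of the stretch, is a second measure.

Does one of the two, C8-N5 or N2-C3, stand further along there? At the transition state, C8-N5 and N2-C3 are about equally far along.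

What about the rest of the path: do C8-N5 and N2-C3 change together, or one after the other? Along the path C8-N5 and N2-C3 change together.

At which place in the stretch does each bond pass its own midpoint? C8-N5 is half changed at 32% of the stretch of the path in which the bonds change, and N2-C3 is half changed at 33% of that stretch. Along the path the bonds change in one stage.

Now we go back to the bridgeheads C8 and C3 and to the departing pair N5 and N2: the point at 100% of the stretch of the path in which the bonds change has an electronic energy at B3LYP-D3(BJ)/def2-SVP in the gas phase of 43.3 kcal/mol below the minimum at the reactant end of the path, with 2.44 Å for C8-N5 (bond order 0.05), 2.48 Å for N2-C3 (0.05). From the point at 100% of that stretch the energy has 17.9 kcal/mol yet to fall to the minimum at the product end of the path. The step carries a -61.2 kcal/mol reaction energy at B3LYP-D3(BJ)/def2-SVP in the gas phase, in electronic energy, between the minima at the two ends of the path.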